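Which bonds have to be made and broken in `O=[C:4]=[C:6](Cl)Cl.C1[CH:7]=[CH:1]1>>O=[C:4]1[C:6](Cl)(Cl)[C@@H:1]2C[C@H:7]12`? As drawn, from left to right, this step is a [2+2] cycloaddition of a ketene with an alkene to a cyclobutanone. You make two bonds: C6-C1 forms, and C4-C7 forms. What gives way? C6-C4 drops to a single bond, and C7-C1 drops to a single bond. Now look at the molecules. The ketene `O=[C:4]=[C:6](Cl)Cl` has its oxygen double-bonded to C4, and C6 carries two chlorines. The alkene `[CH:1]1=[CH:7]C1` is cyclopropene: C7 and C1 are the double-bonded carbons of a three-membered ring, each with one hydrogen, and a methylene carbon closes that ring. What do you get? In `O=[C:4]1[C@H:7]2C[C@H:1]2[C:6]1(Cl)Cl`, C4, C6, C1 and C7 make a four-membered ring with the carbonyl at C4, and that ring shares C7-C1 with the three-membered ring. The barriers told here are electronic energies, all at B3LYP-D3(BJ)/def2-SVP; the zero of every barrier is the separated molecules; no structure was relaxed in a solvent model: each such model acts on the gas-phase geometries as they are. For this step the calculation gives a barrier of 13.5 kcal/mol in the gas phase and of 9.8 kcal/mol in a conductor-like polarizable continuum model of acetonitrile, and the shift is -3.7 kcal/mol. In the class as counted, 72 steps, the same change of medium shifts the barrier by -3.5 kcal/mol in the median, and by -5.8 kcal/mol to -1.8 kcal/mol in eight of ten; this step is one of the counted; it lies within that span. With a further step of the class in view, the class's rule gives that step's barrier in the conductor-like model of acetonitrile as the one in the gas phase less 3.5 kcal/mol; the margin that goes with the estimate is 2.3 kcal/mol (so far does the span reach from its median); the margin takes up the spread of the shift: how near a continuum model comes to a real solvent is another matter; more than half of the median shift is margin here (2.3 kcal/mol of 3.5 kcal/mol): the direction carries to a further step, the size much less so. This step's barrier by the rule is 13.5 kcal/mol less 3.5 kcal/mol, which is 10.0 kcal/mol; computed in the conductor-like model of acetonitrile, the barrier is 9.8 kcal/mol, a distance of 0.2 kcal/mol, inside the margin; with nothing taken off the gap would be 3.7 kcal/mol.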